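Two benzene rings joined by a single bond make up the frame of `[C-:2]#[N+:8][c:1]1ccc(-c2cccc(C#N)c2)cc1`. One ring carries a cyano group meta to that link, and this group is drawn alike on both sides of the reaction. On the other ring, para to the link, stands C1, which carries N8, and N8 is triple-bonded to the terminal carbon C2. As drawn, N8 bears a formal positive charge and C2 a formal negative one. In `[N:8]#[C:2][c:1]1ccc(-c2cccc(C#N)c2)cc1` the two atoms are turned round: C1 carries C2, C2 is triple-bonded to N8, and neither bears a formal charge. As drawn, from left to right, this step is a rearrangement of an isocyanide to a nitrile. C1-N8 breaks and C1-C2 forms, and a triple bond is drawn on both sides.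

From the structures alone, the forecaster pictured the cyanide unit turning end over end through a triangular arrangement of C1, C2 and N8. The forecaster reasoned that the product would gain by placing the formal charges back on neutral atoms. It reasoned that a stronger carbon-carbon single bond would replace a weaker carbon-nitrogen one. Conjugation with the ring was thought to be similar on both sides. The step should therefore release energy. The forecaster expected the triangular arrangement to govern the barrier. The forecaster reasoned that the ring could stabilise partial positive character on C1. The distant cyano-bearing ring should make the ring at C1 slightly poorer in electrons, and that should add slightly to the barrier.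

What follows is electronic energy at ωB97M-V/def2-TZVP on geometries from B3LYP-D3(BJ)/def2-SVP in the gas phase wherever nothing else is named, with each barrier counted from the reactant at its lowest located minimum. How high is the saddle point between the two forms? The calculation finds a barrier of 37.2 kcal/mol in electronic energy above the reactant at its lowest located minimum at ωB97M-V/def2-TZVP//B3LYP-D3(BJ)/def2-SVP in the gas phase. For this climb, the blind forecast of 37.0 kcal/mol for the barrier in electronic energy above the reactant at its lowest located minimum at ωB97M-V/def2-TZVP//B3LYP-D3(BJ)/def2-SVP in the gas phase lies 0.2 kcal/mol under the calculated value and counts as a hit. The two ends of the step are separated by a reaction energy of -19.7 kcal/mol in electronic energy between the separate, relaxed molecules of the two sides at ωB97M-V/def2-TZVP//B3LYP-D3(BJ)/def2-SVP in the gas phase. The blind forecast of -21.0 kcal/mol for the reaction energy in electronic energy between the separate, relaxed molecules of the two sides at ωB97M-V/def2-TZVP//B3LYP-D3(BJ)/def2-SVP in the gas phase lies 1.3 kcal/mol under the calculated value and counts as a hit.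

The same structures can also be evaluated with other methods. Keeping the structures of the saddle point and of the minima on both sides as B3LYP-D3(BJ)/def2-SVP gave them, the barrier in electronic energy above the reactant at its lowest located minimum in the gas phase is 42.1 kcal/mol at B3LYP-D3(BJ)/def2-SVP, 37.4 kcal/mol at M06-2X/6-311+G(d,p), 41.1 kcal/mol at PBE0-D3(BJ)/def2-SVP, 42.1 kcal/mol at ωB97X-D/def2-SVP and 37.2 kcal/mol at ωB97M-V/def2-TZVP. Three shifts against the geometry's own method can then be read one at a time. First, in electronic energy in the gas phase, the change from B3LYP-D3(BJ)/def2-SVP to M06-2X/6-311+G(d,p)//B3LYP-D3(BJ)/def2-SVP lowers the barrier, counted from the reactant at its lowest located minimum, by 4.7 kcal/mol. Next, in electronic energy in the gas phase, the change from B3LYP-D3(BJ)/def2-SVP to PBE0-D3(BJ)/def2-SVP//B3LYP-D3(BJ)/def2-SVP moves the barrier, counted from the reactant at its lowest located minimum, by 1.0 kcal/mol, which counts as about the same. Finally, in electronic energy in the gas phase, the change from B3LYP-D3(BJ)/def2-SVP to ωB97X-D/def2-SVP//B3LYP-D3(BJ)/def2-SVP moves the barrier, counted from the reactant at its lowest located minimum, by 0.1 kcal/mol, which counts as about the same.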